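`CCC[C:4]#[N+:3][S-:2].C[CH:9]=[CH2:5]>>CCC[C:4]1=[N:3][S:2][C@@H:9](C)[CH2:5]1`

`CCC[C:4]#[N+:3][S-:2].CS[CH:9]=[CH2:5]>>CCC[C:4]1=[N:3][S:2][C@H:9](SC)[CH2:5]1`

Taken from left to right as drawn, the one reaction is a 1,3-dipolar cycloaddition of a nitrile sulfide to an alkene and so is the other.

The methyl member and the methylthio member start from the same nitrile sulfide: a propyl chain on C4, a triple bond from C4 to N3, and S2 at the end, with a formal plus charge on N3 and a formal minus charge on S2. Its partner in each case is an alkene with a double bond between C9 and C5, where C5 is a methylene end. The right-hand side of each reaction is one molecule, built around a five-membered ring of S2, N3, C4, C5 and C9. Two bonds are new there: C4-C5 and S2-C9. C5-C9 drops to a single bond. C4-N3 is a triple bond on the left-hand side and a double bond on the right-hand side, and both formal charges are gone.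

The one group that changes is the one on C9: a methyl group in the methyl member, a methylthio group, attached through its sulfur, in the methylthio member. On both sides it sits directly on an atom whose bonds change. On the left-hand side that atom is the alkene carbon opposite the methylene end; on the right-hand side it is the ring carbon bonded to S2 and C5.

What is compared throughout is the electronic reaction energy at B3LYP-D3(BJ)/def2-SVP; two reaction energies within 1.0 kcal/mol of each other are too close to call; otherwise the more negative one is named as the lower; right-hand side less left-hand side, taken between the separate, relaxed molecules of the two sides: that is either member's reaction energy; the structures of reactants and products were optimised once, in the gas phase, and both media use them.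

In the gas phase the reaction energy of the methyl member is -44.4 kcal/mol and that of the methylthio member -45.5 kcal/mol, so that the methylthio member lies 1.1 kcal/mol lower.

In a conductor-like polarizable continuum model of toluene the methyl member shows a reaction energy of -42.8 kcal/mol, the methylthio member one of -43.9 kcal/mol, so that the methylthio member lies 1.1 kcal/mol lower.

The difference, the methylthio member's reaction energy less the methyl member's, is itself a reaction energy: that of a formal exchange, the methylthio member's reaction run forwards and the methyl member's run backwards.

On going from the gas phase to the conductor-like model of toluene the reaction energy of the methyl member shifts by +1.6 kcal/mol, the one of the methylthio member by +1.6 kcal/mol; the difference is -1.1 kcal/mol both times: unchanged to the tenth.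

Within the class (1,131 counted pairs from 621 reactions), the median shift of a reaction energy is 1.4 kcal/mol in size, the median change of a difference 0.4 kcal/mol; eight in ten differences change by 0.8 kcal/mol or less; a lower member is named in the gas phase in 879 pairs; in the conductor-like model of toluene that member stays lower in 854, gives way in 1, and the call is too close in 24; that count includes this pair.

For a pair of the class that was not counted, no correction is applied: the difference in the gas phase is taken over in the conductor-like model of toluene, and eight times out of ten that misses by 0.8 kcal/mol or less; of the 879 ranked pairs the ranking survives in 854; the 0.4 kcal/mol of a difference compares with 1.4 kcal/mol for a reaction energy on its own: at least double; the 0.8 kcal/mol reflects how the differences scatter, not how accurate the continuum model is.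

The rule holds exactly here: the difference is the same to the tenth at both settings; the methylthio member stays the lower member, in the gas phase and in the conductor-like model of toluene.

How often such an estimate holds was counted on some computed cases of the class; for further cases it may hold less often.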